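Notes to self on the ring closure of `C/C=C(\C)N=C=O`. The forecaster had the two drawn structures, the bonds that change, the level and the medium. It had no energy, no length and no bond order from the calculation.

What the drawing says, with labels: `C/[CH:7]=[C:4](\C)[N:8]=[C:5]=O>>C[C@H:7]1[N:8]2[C:5](=O)[C@@:4]21C`. C4 carries a methyl group and N8, and it is double-bonded to C7. N8 is double-bonded to C5, which carries the oxygen. In the product `C[C@H:7]1[N:8]2[C:5](=O)[C@:4]12C` two bonds are new. C4-C5 forms and closes a three-membered ring of C4, C5 and N8. C7-N8 forms and closes a second three-membered ring of C4, C7 and N8. The two rings share the edge between C4 and N8, so the product is bicyclic with nitrogen at one bridgehead and the carbonyl group in one ring.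

Now the forecast. The forecaster reasoned that nothing in the reactant would stabilise such a closure. It reasoned that two fused small rings with an amide nitrogen at the bridgehead should make the product costly. From this the forecaster concluded that the transition state would look like the product. The forecaster judged a closure of this kind to be unfavourable in itself, and it therefore expected a very high barrier. For the geometry, the forecaster expected both new bonds to be fairly short already at the saddle point. The forecaster thought that C4-C5 would be somewhat further along than C7-N8, because it pictured C5 as the electrophilic partner and, mistakenly, C4 as a nucleophilic carbon, whereas donation from N8 makes C7 the nucleophilic end of the alkene.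

Then the calculation. The reacting atoms form a ring of four atoms at the saddle point, and the calculation gives C4-C5 at 1.54 Å and C7-N8 at 2.12 Å at the transition state. For reference, the finished product has C4-C5 measuring 1.46 Å at the product end of the path and C7-N8 measuring 1.49 Å. On terms: by bond order is meant the Wiberg bond order in the IAO basis, by charge the IAO charge, at B3LYP-D3(BJ)/def2-SVP. With that in hand, the bond order of C4-C5 at the transition state, 0.78, is larger than that of C7-N8, 0.41. As for progress, C4-C5 has covered 80% of the way to its product bond order at the transition state, and C7-N8 has covered 42% of the way to its product bond order. On the sequence, along the path C4-C5 changes before C7-N8, and along the path the bonds change in one stage. The saddle point has a single imaginary frequency of 408i cm-1, and C7-N8 makes up 76% of the stretching of the two forming bonds in the imaginary mode.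

Energies next. The convention: unless something else is named, an energy here is an electronic energy at ωB97M-V/def2-TZVP on geometries from B3LYP-D3(BJ)/def2-SVP in the gas phase, and a barrier is counted from the minimum at the reactant end of the path. The calculation gives a barrier of 67.0 kcal/mol in electronic energy above the minimum at the reactant end of the path at ωB97M-V/def2-TZVP//B3LYP-D3(BJ)/def2-SVP in the gas phase. For the whole step it gives a reaction energy of 42.0 kcal/mol in electronic energy between the minima at the two ends of the path at ωB97M-V/def2-TZVP//B3LYP-D3(BJ)/def2-SVP in the gas phase. As a check across methods, the same saddle point gives a barrier in electronic energy above the minimum at the reactant end of the path in the gas phase of 73.0 kcal/mol at B3LYP-D3(BJ)/def2-SVP, 69.0 kcal/mol at M06-2X/def2-TZVP and 67.0 kcal/mol at ωB97M-V/def2-TZVP.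

Verdicts, item by item. On the climb: the blind forecast of 65.0 kcal/mol for the barrier in electronic energy above the minimum at the reactant end of the path at ωB97M-V/def2-TZVP//B3LYP-D3(BJ)/def2-SVP in the gas phase came out 2.0 kcal/mol too low, which counts as a hit. On the place of the saddle point along the path: the blind forecast that the transition state would be late holds: the saddle point is late. On the carbon-carbon distance: the blind forecast of 1.85 Å for C4-C5 at the transition state came out 0.31 Å too long. On the carbon-nitrogen distance: the forecast of 1.95 Å for C7-N8 came out 0.17 Å too short.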